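Start with what the drawings can vouch for, and claim nothing beyond them. The tert-butoxy member is `[CH:1]#[N+:4][NH-:5].CC(C)(C)O[CH:6]=[C:3](C)C>>CC(C)(C)O[C@H:6]1[CH:1]=[N:4][NH:5][C:3]1(C)C`: the oxygen of the tert-butoxy group stands directly on C6, and C3 carries two methyl groups. The cyanomethyl member is `[CH:1]#[N+:4][NH-:5].C[C:3](C)=[CH:6]CC#N>>C[C:3]1(C)[NH:5][N:4]=[CH:1][C@@H:6]1CC#N`: C6 now carries a methylene bearing the cyano group, and C3 again carries two methyl groups. The other molecule, `[CH:1]#[N+:4][NH-:5]`, is identical in both, with C1 and N5 as its ends. Two bonds form, C1-C6 and N5-C3, while C1-N4 drops from a triple to a double bond and C6-C3 drops to a single bond. The one change therefore sits on C6, an atom that gains a bond, and right next to C3, which gains the other.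

What has to be known? Does the group reach the barrier, and by how much? Does it alter the transition state, and at which atoms? Energies need a convention: here the level is ωB97M-V/def2-TZVP//B3LYP-D3(BJ)/def2-SVP in the gas phase, energies are told in electronic energy and a barrier is measured from the separated molecules, save where something else is named. Does the group on C6 touch the barrier at all? In the calculation, from the cyanomethyl member to the tert-butoxy member the barrier in electronic energy above the separated molecules at ωB97M-V/def2-TZVP//B3LYP-D3(BJ)/def2-SVP in the gas phase goes up by 4.4 kcal/mol, from 8.5 kcal/mol to 12.9 kcal/mol. A sceptic asks whether that difference hangs on the method. At the level behind the geometries, the barrier in electronic energy above the separated molecules at B3LYP-D3(BJ)/def2-SVP in the gas phase for the cyanomethyl member, 4.7 kcal/mol, is lower than that for the tert-butoxy member, 9.3 kcal/mol.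

Two barriers say nothing yet about the structures behind them. Transition states next, and a word on terms: bond orders are Wiberg bond orders in the IAO basis and charges are IAO charges, at B3LYP-D3(BJ)/def2-SVP. How do C1-C6, the bond ending on the changed atom, and N5-C3 stand in the tert-butoxy member? The optimised structure answers that C1-C6 and N5-C3 are about equally far along at the transition state of the tert-butoxy member. Where on the path do the two transition states lie? Here the transition state is early in both members. What of the progress of the forming bonds, and of the far ends, C1 and N5? Computed, the two members are about the same in the mean share of their change in bond order that the two forming bonds have made, the charge on C1, the charge on N5 and the synchronicity, all at the transition state.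

Where does each step end? The calculation has it that the reaction energy in electronic energy between the separate, relaxed molecules of the two sides at ωB97M-V/def2-TZVP//B3LYP-D3(BJ)/def2-SVP in the gas phase for the tert-butoxy member, -65.7 kcal/mol, is higher than that for the cyanomethyl member, -68.9 kcal/mol.

That leaves the two carbons of the drawn double bond. What charge sits on the changed atom? At these saddle points, the charge on C6 at the transition state of the tert-butoxy member, 0.04 e, is more positive than that at the transition state of the cyanomethyl member, -0.17 e. And on its neighbour? Here the charge on C3 at the transition state of the cyanomethyl member, 0.05 e, is more positive than that at the transition state of the tert-butoxy member, 0.01 e. Does the charge on C3 go along with the barrier in this pair?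

In this pair the lower barrier in electronic energy above the separated molecules at ωB97M-V/def2-TZVP//B3LYP-D3(BJ)/def2-SVP in the gas phase goes with the more positive charge on C3 at the transition state.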